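`FC(F)(F)[C:5]#[N+:8][S-:7].FC(F)(F)/[N:6]=[CH:1]/c1ccccc1`

Let me start with what does not change. Both reactions use the same partner, `FC(F)(F)/[N:6]=[CH:1]/c1ccccc1`. It has a double bond between N6 and C1. N6 carries a trifluoromethyl group, and C1 carries one hydrogen and a phenyl ring. Both reactions also use the same reacting chain in the other molecule: C5 is triply bonded to N8, and S7 sits on N8. As drawn, N8 has the formal plus charge and S7 the formal minus charge.

Here is the trifluoromethyl member: `FC(F)(F)[C:5]#[N+:8][S-:7].FC(F)(F)/[N:6]=[CH:1]/c1ccccc1>>FC(F)(F)[C:5]1=[N:8][S:7][C@H:1](c2ccccc2)[N:6]1C(F)(F)F`. And here is the cyanomethyl member: `N#CC[C:5]#[N+:8][S-:7].FC(F)(F)/[N:6]=[CH:1]/c1ccccc1>>N#CC[C:5]1=[N:8][S:7][C@H:1](c2ccccc2)[N:6]1C(F)(F)F`.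

I read the bonds off the drawings. C5-N6 forms. S7-C1 forms. N6-C1 drops to a single bond. C5-N8 is triple on the left and double on the right. The product carries a five-membered ring.

One thing differs: the group on C5. C5 gains a bond, so the change sits directly on a reacting atom. One reaction has trifluoromethyl there and the other has cyanomethyl. Nothing else is touched.

I put my questions down now. What does the swap do to the barrier? What happens at C5 and at N6, the two ends of the new bond next to the group? How evenly do the two new bonds develop? Where does the step end?

I begin with the barrier, and I need a zero for it. Barriers are counted from the separated molecules; unless something else is named they are given in electronic energy, in the gas phase, at ωB97M-V/def2-TZVP//B3LYP-D3(BJ)/def2-SVP. Going from the cyanomethyl member to the trifluoromethyl member raises the barrier in electronic energy above the separated molecules at ωB97M-V/def2-TZVP//B3LYP-D3(BJ)/def2-SVP in the gas phase by 1.9 kcal/mol, from 0.5 kcal/mol to 2.4 kcal/mol.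

Now I turn to the two transition states. Charges are IAO charges and bond orders are Wiberg bond orders in the IAO basis, at B3LYP-D3(BJ)/def2-SVP. Where on the path do they stand? The transition state is early in both members.

The swapped group hangs on C5. That is my starting atom. The charge on C5 at the transition state of the cyanomethyl member, 0.16 e, is more positive than that at the transition state of the trifluoromethyl member, 0.07 e. C5-N6 is the new bond at this carbon. I move to its other end. The charge on N6 at the transition state of the cyanomethyl member, -0.33 e, is more negative than that at the transition state of the trifluoromethyl member, -0.30 e.

Next comes the other new bond, S7-C1, and the progress of both new bonds. The two members are about the same in the mean share of their change in bond order that the two forming bonds have made, the charge on S7 and the charge on C1, all at the transition state. I note that and move on.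

How evenly do the bonds change within each structure? The synchronicity at the transition state of the cyanomethyl member, 0.96, is larger than that at the transition state of the trifluoromethyl member, 0.83. Bond by bond, C5-N6 and S7-C1 are about equally far along at the transition state of the cyanomethyl member.

Where does the step end? The reaction energy in electronic energy between the separate, relaxed molecules of the two sides at ωB97M-V/def2-TZVP//B3LYP-D3(BJ)/def2-SVP in the gas phase for the cyanomethyl member, -46.6 kcal/mol, and that for the trifluoromethyl member, -46.3 kcal/mol, are about the same.

One pair of barriers is still open. The barrier in electronic energy above the separated molecules at B3LYP-D3(BJ)/def2-SVP in the gas phase for the cyanomethyl member, -4.9 kcal/mol, is lower than that for the trifluoromethyl member, -3.0 kcal/mol.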